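Which bonds have to be made and which broken, named by their atom labels, in `C[C:4](=[O:8])[CH:2]=[C:1]=[O:3].Brc1ccc([C:10]#[CH:6])cc1>>C[c:4]1[o:8][cH:6][c:10](-c2ccc(Br)cc2)[c:1](=[O:3])[cH:2]1`?

As drawn, from left to right, this step is a [4+2] cycloaddition of an alpha-oxoketene with an alkyne to a 4H-pyran-4-one.

Two bonds have to be made, O8-C6 and C1-C10, and none has to be broken outright. The alpha-oxoketene `C[C:4](=[O:8])[CH:2]=[C:1]=[O:3]` is a chain of four carbons: a methyl group sits on C4, C4 carries O8 as a ketone oxygen, C2 carries one hydrogen, and C1, the ketene carbon, is doubly bonded both to C2 and to O3. The alkyne `[CH:6]#[C:10]c1ccc(Br)cc1` has a triple bond between C10 and C6; C6 carries a hydrogen and C10 a para-bromophenyl group. The new O8-C6 bond joins the ketone oxygen to the hydrogen-bearing alkyne carbon. The new C1-C10 bond joins the ketene carbon to the aryl-bearing alkyne carbon. Within the oxoketene, O8-C4 drops to a single bond, C2-C1 drops to a single bond, and C4-C2 rises to a double bond. Within the alkyne, C6-C10 drops to a double bond. The product `C[c:4]1[cH:2][c:1](=[O:3])[c:10](-c2ccc(Br)cc2)[cH:6][o:8]1` has a ring of six members, in the sequence O8, C6, C10, C1, C2, C4. O8 is its ring oxygen, and C1, the ketene carbon of the reactant, is now its carbonyl carbon, bearing O3.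

The barriers told here are electronic energies, all at B3LYP-D3(BJ)/def2-SVP; a solvent model enters by single points alone, on the geometries optimised in the gas phase; every barrier is taken from the separated molecules. In the gas phase this step's barrier is 16.9 kcal/mol; in a conductor-like polarizable continuum model of acetonitrile it is 20.1 kcal/mol, a shift of +3.2 kcal/mol with the change of medium. Across the 277 steps counted in this class, the same change of medium shifts the barrier by +2.6 kcal/mol in the median, and by +1.4 kcal/mol to +3.3 kcal/mol in eight of ten; this step, itself counted, lies within that span. As for a further step of this class, to get the barrier in the conductor-like model of acetonitrile, add 2.6 kcal/mol to the one in the gas phase, plus or minus 1.2 kcal/mol, the span's greatest distance from the median; the margin is on the shift alone, not on how true the continuum model is. With this step's own numbers the rule reads 16.9 kcal/mol plus 2.6 kcal/mol, or 19.5 kcal/mol; the calculation in the conductor-like model of acetonitrile gives 20.1 kcal/mol; the gap, 0.6 kcal/mol, lies inside the margin; without the 2.6 kcal/mol of the rule the gap is 3.2 kcal/mol. On the same geometries the more reliable ωB97M-V/def2-TZVP gives this step a gas-phase barrier of 25.0 kcal/mol.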